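`C[C:8]#[N+:4][O-:5].c1ccc([C:7](c2ccccc2)=[S:1])cc1`

The ring in which the bonds change holds five atoms: C8, N4, O5, C7 and S1. They start out in two separate molecules, and the step as drawn is `C[C:8]#[N+:4][O-:5].c1ccc([C:7](c2ccccc2)=[S:1])cc1>>C[C:8]1=[N:4][O:5][C:7](c2ccccc2)(c2ccccc2)[S:1]1`. The step drawn here, read from left to right, is a 1,3-dipolar cycloaddition of a nitrile oxide to a thiocarbonyl group.

In `C[C:8]#[N+:4][O-:5]` a methyl group stands on C8, C8 is joined to N4 by a triple bond, and N4 is joined to O5 by a single bond. N4 carries a formal plus charge and O5 a formal minus charge. In `[S:1]=[C:7](c1ccccc1)c1ccccc1` two phenyl groups stand on C7, and C7 is joined to S1 by a double bond. Neither of these two atoms carries a formal charge.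

The molecule `C[C:8]1=[N:4][O:5][C:7](c2ccccc2)(c2ccccc2)[S:1]1` is drawn with a ring of five atoms and with no formal charges. Two bonds form, C8-S1 and O5-C7. Between C8 and N4 the drawing goes from a triple to a double bond, and S1-C7 drops to a single bond. N4-O5 is drawn single on both sides. Read around the ring, the order of the atoms is C8, N4, O5, C7, S1: S1 links C8 to C7, and O5 links N4 to C7. The methyl group stays on C8, and both phenyl groups stay on C7.

To follow the path, watch the two new bonds, C8-S1 and O5-C7. Energies are given in electronic energy at B3LYP-D3(BJ)/def2-SVP in the gas phase, unless something else is named, and a barrier is counted from the complex of the two partners. By bond order is meant the Wiberg bond order in the IAO basis, by charge the IAO charge. The pairs to look at are C8 with S1 and O5 with C7. 1% into the stretch of the path in which the bonds change, the electronic energy at B3LYP-D3(BJ)/def2-SVP in the gas phase stands at 6.5 kcal/mol above the complex of the two partners; C8-S1 is 2.75 Å long (bond order 0.06), O5-C7 is 2.73 Å long (0.05).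

How high is the barrier on the way to the ring? The calculation gives an 11.0 kcal/mol barrier in electronic energy above the complex of the two partners at B3LYP-D3(BJ)/def2-SVP in the gas phase. Beside it stands a 13.0 kcal/mol barrier in electronic energy above the complex of the two partners at ωB97M-V/def2-TZVP//B3LYP-D3(BJ)/def2-SVP in the gas phase.

Where on the path does the transition state lie? The transition state lies at 29% of the stretch of the path in which the bonds change.

And how far have the bond changes come at that point? Judged by how far the bond changes have come at the transition state, 24% on average (under 40% early, over 60% late), the transition state is early; the per cent of the stretch says where it lies on the way, which is another measure. The path has a single stage.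

Do C8-S1 and O5-C7 change together or one after the other? Along the path O5-C7 lags behind C8-S1. C8-S1 reaches half of its change at 40% of the stretch of the path in which the bonds change, and O5-C7 reaches half of its change at 66% of that stretch.

What do the pairs C8 with S1 and O5 with C7 look like beyond the transition state? 75% into the stretch of the path in which the bonds change, the electronic energy at B3LYP-D3(BJ)/def2-SVP in the gas phase stands at 5.9 kcal/mol below the complex of the two partners; C8-S1 is 1.85 Å long (bond order 0.93), O5-C7 is 1.90 Å long (0.58). At 75% of that stretch the path is not yet at its end: the energy there lies 17.4 kcal/mol above the minimum at the product end of the path. The step as a whole has a reaction energy of -23.3 kcal/mol in electronic energy between the minima at the two ends of the path at B3LYP-D3(BJ)/def2-SVP in the gas phase. For steps of this kind the more reliable ωB97M-V/def2-TZVP puts the reaction energy about 10 kcal/mol lower than B3LYP-D3(BJ)/def2-SVP does, which would make it about -33 kcal/mol for this step.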